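Three bonds have to change in `C[CH:5]([CH3:3])[S@:7](C)=[N:2]C(=O)c1ccccc1Cl>>C[CH:5]=[CH2:3].C[S:7][NH:2]C(=O)c1ccccc1Cl`: H3-N2 forms, H3-C3 breaks and C5-S7 breaks. In `C[CH:5]([CH3:3])[S@:7](C)=[N:2]C(=O)c1ccccc1Cl`, S7 is bonded to C5, to a methyl group and, by a drawn double bond, to N2, and N2 carries the chlorobenzoyl group. C5 carries a second methyl group and C3, and H3 is one of the hydrogens on C3. On the right, C3-C5 rises to a double bond in `[CH2:3]=[CH:5]C`, and `C[S:7][NH:2]C(=O)c1ccccc1Cl` has its sulfur and nitrogen joined by a single bond, with the former H3 now on N2.

The step drawn here, read from left to right, is a syn elimination of a sulfilimine over five centres, the nitrogen taking the beta hydrogen, giving an alkene and a sulfenamide.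

How high is the saddle point at the level of its own geometry? The saddle point and the minima on both sides were optimised at B3LYP-D3(BJ)/def2-SVP in the gas phase. Energies are given in electronic energy at B3LYP-D3(BJ)/def2-SVP in the gas phase and a barrier is counted from the reactant at its lowest located minimum, unless something else is named. From `CC(C)[S@](C)=NC(=O)c1ccccc1Cl` the climb comes out as a 22.9 kcal/mol barrier in electronic energy above the reactant at its lowest located minimum at B3LYP-D3(BJ)/def2-SVP in the gas phase.

What do the other levels give on those same structures? Each of them is a single point on those geometries. A single point that leaves out the dispersion term gives a 23.5 kcal/mol barrier in electronic energy above the reactant at its lowest located minimum at B3LYP/def2-SVP//B3LYP-D3(BJ)/def2-SVP in the gas phase. A different functional on that basis set brings a 27.5 kcal/mol barrier in electronic energy above the reactant at its lowest located minimum at ωB97X-D/def2-SVP//B3LYP-D3(BJ)/def2-SVP in the gas phase. Two single points then share one functional and differ in basis set. The first of the pair comes to a 31.8 kcal/mol barrier in electronic energy above the reactant at its lowest located minimum at M06-2X/6-31G(d)//B3LYP-D3(BJ)/def2-SVP in the gas phase. The second comes to a 32.4 kcal/mol barrier in electronic energy above the reactant at its lowest located minimum at M06-2X/def2-TZVP//B3LYP-D3(BJ)/def2-SVP in the gas phase. The remaining single point carries a 29.3 kcal/mol barrier in electronic energy above the reactant at its lowest located minimum at PBE0-D3(BJ)/def2-TZVP//B3LYP-D3(BJ)/def2-SVP in the gas phase.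

And the two sides of the reaction: how do the separate molecules `C=CC` and `CSNC(=O)c1ccccc1Cl` stand against `CC(C)[S@](C)=NC(=O)c1ccccc1Cl`, level by level? The optimised molecules start the series with a reaction energy of -1.4 kcal/mol in electronic energy between the separate, relaxed molecules of the two sides at B3LYP-D3(BJ)/def2-SVP in the gas phase. Leaving out the dispersion term brings a reaction energy of -9.3 kcal/mol in electronic energy between the separate, relaxed molecules of the two sides at B3LYP/def2-SVP//B3LYP-D3(BJ)/def2-SVP in the gas phase. The next single point has a reaction energy of -1.9 kcal/mol in electronic energy between the separate, relaxed molecules of the two sides at ωB97X-D/def2-SVP//B3LYP-D3(BJ)/def2-SVP in the gas phase. The pair that shares a functional has a reaction energy of 2.0 kcal/mol in electronic energy between the separate, relaxed molecules of the two sides at M06-2X/6-31G(d)//B3LYP-D3(BJ)/def2-SVP in the gas phase and a reaction energy of 1.7 kcal/mol in electronic energy between the separate, relaxed molecules of the two sides at M06-2X/def2-TZVP//B3LYP-D3(BJ)/def2-SVP in the gas phase. The remaining single point closes the series with a reaction energy of 6.4 kcal/mol in electronic energy between the separate, relaxed molecules of the two sides at PBE0-D3(BJ)/def2-TZVP//B3LYP-D3(BJ)/def2-SVP in the gas phase.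

What separates each of these barriers from the one at the geometry's own level? Begin with the dispersion term: at B3LYP-D3(BJ)/def2-SVP, in electronic energy, the D3(BJ) dispersion term moves the barrier, counted from the reactant at its lowest located minimum, by 0.6 kcal/mol: the two values count as about the same. Then comes the next single point: from B3LYP-D3(BJ)/def2-SVP to ωB97X-D/def2-SVP//B3LYP-D3(BJ)/def2-SVP the barrier, counted from the reactant at its lowest located minimum, rises by 4.6 kcal/mol; both barriers are in electronic energy in the gas phase. For the first of the pair that shares a functional, from B3LYP-D3(BJ)/def2-SVP to M06-2X/6-31G(d)//B3LYP-D3(BJ)/def2-SVP the barrier, counted from the reactant at its lowest located minimum, rises by 8.9 kcal/mol; both barriers are in electronic energy in the gas phase. For the second of that pair, from B3LYP-D3(BJ)/def2-SVP to M06-2X/def2-TZVP//B3LYP-D3(BJ)/def2-SVP the barrier, counted from the reactant at its lowest located minimum, rises by 9.5 kcal/mol; both barriers are in electronic energy in the gas phase. The remaining single point comes at the end: from B3LYP-D3(BJ)/def2-SVP to PBE0-D3(BJ)/def2-TZVP//B3LYP-D3(BJ)/def2-SVP the barrier, counted from the reactant at its lowest located minimum, rises by 6.4 kcal/mol; both barriers are in electronic energy in the gas phase.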